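Start with the groups on the reacting atoms in `C[C:6]#[C:9]C.C[BH:8]C>>C/[C:6](=[CH:9]\C)[B:8](C)C`: what do you see? C6 and C9 each carry one methyl group, and B8 carries two methyl groups and H8. The step drawn here, read from left to right, is a hydroboration of an alkyne by a free monomeric borane, boron and hydrogen adding to one side over four centres. On the left you have two molecules: `C[C:6]#[C:9]C`, the alkyne with a methyl group on each end of its triple bond, and `C[BH:8]C`, dimethylborane. On the right stands one molecule, `C/[CH:9]=[C:6](\C)[B:8](C)C`, an alkenylborane. Which bonds are new? C6-B8 forms, and C9-H8 forms. Which bond is gone? B8-H8 breaks, and H8 passes to C9. C6-C9 is a triple bond on the left and a double bond on the right. What sits at those two carbons on the right? C6 bears boron and C9 bears the former H8, each beside its methyl group, and as drawn the two methyl groups stand on one side of the double bond. Electronic energies in the gas phase are used throughout; a reaction energy is the difference between the separate, relaxed molecules of the two sides; the geometries come from B3LYP-D3(BJ)/def2-SVP and stay the same at both levels. For this step the calculation gives a reaction energy of -47.2 kcal/mol at B3LYP-D3(BJ)/def2-SVP and of -43.2 kcal/mol at B3LYP-D3(BJ)/def2-TZVP, a shift of +4.0 kcal/mol. In this class, with 104 steps counted, the shift has a median of +4.4 kcal/mol, eight of ten from +4.0 kcal/mol to +5.3 kcal/mol; this step is among those counted and lies at the lower end of that span. Given a further step of the class, the estimate of the reaction energy at B3LYP-D3(BJ)/def2-TZVP is the value at B3LYP-D3(BJ)/def2-SVP plus 4.4 kcal/mol, give or take 0.9 kcal/mol, that span's farthest reach from its median; that margin is on the change of level alone. For this step the rule yields -47.2 kcal/mol plus 4.4 kcal/mol, that is -42.8 kcal/mol; the calculation at B3LYP-D3(BJ)/def2-TZVP has -43.2 kcal/mol; the difference, 0.4 kcal/mol, is inside the margin.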